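`O=[C:6]=[CH2:7].N#C[C:8]#[CH:1]>>N#C[C:8]1=[CH:1][CH2:7][C:6]1=O`

`O=[C:6]=[CH2:7].c1csc([C:8]#[CH:1])c1>>O=[C:6]1[CH2:7][CH:1]=[C:8]1c1cccs1`

Read from left to right, both reactions drawn here are of one class: each is a [2+2] cycloaddition of a ketene with an alkyne to a cyclobutenone.

Both members start from the same ketene, in which the methylene carbon C7 is double-bonded to C6, and C6 also carries the oxygen by a double bond. The partner in each reaction is a terminal alkyne: C1 bears a hydrogen and is triple-bonded to C8, and C8 bears the substituent. Two new carbon-carbon bonds form in both reactions. C7-C1 joins the methylene end of the ketene to the terminal alkyne carbon, and C6-C8 joins the central ketene carbon to the substituted alkyne carbon. C7-C6 drops to a single bond, and C8-C1 drops to a double bond. No atom is lost from either molecule. The one group that is changed sits directly on C8, an atom that gains a bond: the cyano member has a cyano group there, and the 2-thienyl member has a thiophene ring, attached through a ring carbon next to sulfur. Each product is a cyclobutenone, a four-membered ring of C6, C7, C1 and C8, with the carbonyl at C6 and the varied group on C8.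

Every barrier below is computed at B3LYP-D3(BJ)/def2-SVP in the gas phase; at 1.0 kcal/mol or less a gap counts as too close to call; the geometries come from B3LYP-D3(BJ)/def2-SVP for both kinds of energy, the harmonic frequencies from the same level; a barrier means, for both members, the height above the separated molecules; zero-point-corrected means that the zero-point energy of the harmonic vibrations is added to the electronic energy.

In electronic energy, the cyano member has a barrier of 30.6 kcal/mol and the 2-thienyl member one of 25.6 kcal/mol; the 2-thienyl member's is the lower by 5.0 kcal/mol.

The cyano member comes to a barrier of 32.0 kcal/mol in the zero-point-corrected energy, the 2-thienyl member to one of 27.2 kcal/mol: the two lie 4.8 kcal/mol apart, and the 2-thienyl member has the lower barrier.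

The change from electronic energy to the zero-point-corrected energy moves the cyano member's barrier by +1.4 kcal/mol and the 2-thienyl member's by +1.6 kcal/mol; the 2-thienyl member's barrier less the cyano member's makes a gap of -5.0 kcal/mol before the change and of -4.8 kcal/mol after, a move of 0.2 kcal/mol.

Across 60 counted pairs of 53 reactions in this class, a gap moves by 0.2 kcal/mol in the median where a barrier moves by 0.4 kcal/mol (sizes alone), and by 0.4 kcal/mol or less in eight pairs of ten; the order that is called in electronic energy, in 50 pairs, stands in the zero-point-corrected energy in 47, is turned round in none and is too close to call in 3; this pair is one of those counted.

As for a further pair of this class, take the gap in electronic energy as the estimate of the gap in the zero-point-corrected energy, usually to within 0.4 kcal/mol; a barrier by itself moves by 0.4 kcal/mol in the median, at least twice as far as a gap (0.2 kcal/mol); what is counted is what the change of the kind of energy does to a pair's gap, not the error of the harmonic treatment.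

For this pair the gap's move is 0.2 kcal/mol: within the 0.4 kcal/mol that covers eight cases of ten; the 2-thienyl member has the lower barrier in electronic energy and in the zero-point-corrected energy alike: the order holds.

How often such an estimate holds was counted on some computed cases of the class; for further cases it may hold less often.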